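`CC(C)[N:2]([CH:9]=[O:7])[Si:4](C)(C)C`

You asked: how high is the barrier of this step, and what does "the barrier" mean when one saddle point can be quoted as several numbers?

Let us start with what is drawn. N2 carries an isopropyl group, the trimethylsilyl group through Si4, and the formyl carbon C9. C9 bears one hydrogen and a double bond to O7. Here is the reaction: `CC(C)[N:2]([CH:9]=[O:7])[Si:4](C)(C)C>>CC(C)/[N:2]=[CH:9]/[O:7][Si:4](C)(C)C`.

The step drawn here, read from left to right, is a 1,3-shift of a silyl group from nitrogen to oxygen.

Reading across the arrow, Si4-O7 forms and Si4-N2 breaks, N2-C9 rises to a double bond, and C9-O7 drops to a single bond.

Before any calculation, what could one say from these structures? The forecaster pictured silicon bridging N2 and O7 in a five-coordinate arrangement. The forecaster reasoned that silicon's diffuse valence shell should tolerate this arrangement well. It thought the oxygen lone pairs would already lie near silicon. The forecaster argued that the step should still cost energy, because the amide conjugation would be partly disrupted. For the reaction energy, the forecaster reasoned that silicon's preference for oxygen should push toward the product. The forecaster thought the lost amide conjugation would push back, and that the two effects would nearly cancel. The product was expected to end below the reactant.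

Which number is "the barrier", then? We need a convention first.

Energies are given in electronic energy at ωB97M-V/def2-TZVP//B3LYP-D3(BJ)/def2-SVP in the gas phase, unless something else is named, and a barrier is counted from the reactant at its lowest located minimum.

On that footing, the calculation places the saddle point at a 17.0 kcal/mol barrier in electronic energy above the reactant at its lowest located minimum at ωB97M-V/def2-TZVP//B3LYP-D3(BJ)/def2-SVP in the gas phase.

The blind forecast of 23.0 kcal/mol for the barrier in electronic energy above the reactant at its lowest located minimum at ωB97M-V/def2-TZVP//B3LYP-D3(BJ)/def2-SVP in the gas phase lies 6.0 kcal/mol over the calculated value.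

Now let us walk through the kinds of energy, one at a time. Zero-point energy comes first, with a 16.6 kcal/mol barrier in electronic energy with zero-point energy above the reactant at its lowest located minimum at ωB97M-V/def2-TZVP//B3LYP-D3(BJ)/def2-SVP in the gas phase. Enthalpy comes next, with a 16.1 kcal/mol barrier in enthalpy above the reactant at its lowest located minimum at ωB97M-V/def2-TZVP//B3LYP-D3(BJ)/def2-SVP in the gas phase.

The activation quantity that enters the rate of a step is the gap between the saddle point and the reactant once heat and entropy are counted in.

Here the step shows a 17.6 kcal/mol barrier in free energy (harmonic, 1 atm) above the reactant at its lowest located minimum at ωB97M-V/def2-TZVP//B3LYP-D3(BJ)/def2-SVP in the gas phase. A separate treatment of the low modes yields a 17.2 kcal/mol barrier in free energy (low modes after Grimme, 1 atm) above the reactant at its lowest located minimum at ωB97M-V/def2-TZVP//B3LYP-D3(BJ)/def2-SVP in the gas phase. The standard state is the remaining setting, and it brings a 17.6 kcal/mol barrier in free energy (harmonic, 1 M) above the reactant at its lowest located minimum at ωB97M-V/def2-TZVP//B3LYP-D3(BJ)/def2-SVP in the gas phase, beside a 17.2 kcal/mol barrier in free energy (low modes after Grimme, 1 M) above the reactant at its lowest located minimum at ωB97M-V/def2-TZVP//B3LYP-D3(BJ)/def2-SVP in the gas phase.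

The starting point of the count is a choice too. Counted from the path's own end, the step has a 16.3 kcal/mol barrier in electronic energy above the minimum at the reactant end of the path at ωB97M-V/def2-TZVP//B3LYP-D3(BJ)/def2-SVP in the gas phase.

Finally, where does the step lead? The two sides differ by a reaction energy in electronic energy between the separate, relaxed molecules of the two sides at ωB97M-V/def2-TZVP//B3LYP-D3(BJ)/def2-SVP in the gas phase that comes to -0.7 kcal/mol.

The blind forecast of -3.0 kcal/mol for the reaction energy in electronic energy between the separate, relaxed molecules of the two sides at ωB97M-V/def2-TZVP//B3LYP-D3(BJ)/def2-SVP in the gas phase lies 2.3 kcal/mol under the calculated value.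

The path has a reaction energy in electronic energy between the minima at the two ends of the path at ωB97M-V/def2-TZVP//B3LYP-D3(BJ)/def2-SVP in the gas phase that comes to -1.4 kcal/mol.

Its ends also show a reaction energy in electronic energy between the minima at the two ends of the path at B3LYP-D3(BJ)/def2-SVP in the gas phase that comes to 1.6 kcal/mol.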